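`CO[B:4](OC)[CH2:5]/[CH:1]=[CH:2]/c1ccoc1`

Two bonds at boron, B4-C2 to be made and B4-C5 to be broken, carry this reaction: `CO[B:4](OC)[CH2:5]/[CH:1]=[CH:2]/c1ccoc1>>CO[B:4](OC)[C@H:2](c1ccoc1)[CH:1]=[CH2:5]`. As drawn, from left to right, this step is a 1,3-borotropic shift of an allylboron compound.

What does the reactant hold at its reacting atoms? B4 has three neighbours: the oxygen atoms of two methoxy groups and the methylene carbon C5. C5 bears two hydrogens besides boron, and its remaining bond goes to C1. C1 and C2 each bear one hydrogen and share the double bond, drawn trans, with C5 on C1 at one end and a furan ring on C2 at the other.

What is the furan ring joined through? The ring has five atoms, four carbons and one oxygen. Its link to C2 starts from a ring carbon that has no bond to the ring oxygen.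

What happens along the three-carbon chain? The chain runs C5, C1, C2, and boron starts on one end of it and has to arrive on the other. C1-C2 drops to a single bond, and C5-C1 rises to a double bond. C1 stays in the middle, bonded to both neighbours, and keeps its hydrogen.

What lies outside the change? The two methoxy groups stay on boron, and the furan ring stays on C2. Reactant and product are isomers.

What is new in the product? C5 is now a terminal methylene end, double-bonded to C1. C2 now bears four different groups, namely hydrogen, the furan ring, B4 and C1, and is a stereocentre, drawn as one enantiomer.

On geometries from B3LYP-D3(BJ)/def2-SVP throughout: electronic energies in the gas phase, with barriers from the reactant at its lowest located minimum. This step's barrier reads 43.7 kcal/mol at B3LYP-D3(BJ)/def2-SVP and 42.8 kcal/mol at ωB97M-V/def2-TZVP, a move by -0.9 kcal/mol. Of its class 87 steps are computed alike: for them that move has a median of -1.5 kcal/mol, and eight of ten lie between -2.9 kcal/mol and -0.6 kcal/mol: this step lies inside that span. What to allow for on a next step of this class computed alike: 1.4 kcal/mol around the barrier at B3LYP-D3(BJ)/def2-SVP with the class's median added, as in eight of ten or more of these steps. On this step itself 43.7 kcal/mol with the median added gives 42.2 kcal/mol, 0.6 kcal/mol from the 42.8 kcal/mol at ωB97M-V/def2-TZVP: within that allowance; with nothing added the two barriers lie 0.9 kcal/mol apart; this step is itself among the 87 steps counted.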